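The molecule as drawn is a three-membered ring of two carbons and one nitrogen, with a methyl group on one ring carbon. The ring nitrogen is positively charged, carries a hydrogen and is bonded to a second nitrogen, which is doubly bonded to a carbon bearing a hydroxyl group and a negatively charged oxygen.

`C[C@H]1[CH2:3][N@@H+:7]1/[N:8]=[C:5](/[O-])O>>CC([CH3:3])/[N:7]=[N:8]\[C:5](=O)O`

The ring opens to an isopropyl group on a nitrogen-nitrogen double bond next to a carboxylic acid group: C3-H7 forms, N7-H7 breaks and C3-N7 breaks.

Reactant end of the path, transition state, product end: in that order, the named atoms' IAO charges, at B3LYP-D3(BJ)/def2-SVP, in e: C5 0.53, 0.56, 0.56; N8 -0.45, -0.22, -0.11; N7 0.02, -0.06, -0.07; H7 0.30, 0.22, 0.14; C3 -0.18, -0.38, -0.38.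

C3 is the methylene carbon of the ring, bonded to the ring nitrogen and to the methyl-bearing carbon, and in the calculation the largest shift toward negative charge among the named atoms on the way to the transition state is C3's: 0.20 e.

N8 is the nitrogen outside the ring, placed between the ring nitrogen and the carbon that carries the two oxygens; among the named atoms N8 has become more positive by 0.23 e on the way to the transition state, more than any other.

By the transition state the larger part of the shift in charge on the named atoms has taken place.

The Wiberg bond orders (IAO basis, at B3LYP-D3(BJ)/def2-SVP) of the bonds that change, again at the reactant end of the path, the transition state and the product end: C3-H7 0.00, 0.27, 0.96; N7-H7 0.88, 0.62, 0.00; C3-N7 0.88, 0.32, 0.01; C5-N8 1.33, 1.08, 1.01; N8-N7 1.02, 1.55, 1.94. The bond from C5 to the negatively charged oxygen also changes, from single to double in the drawing.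

C3-N7 is a ring bond, and C3-H7 joins the methylene carbon to the hydrogen that stands on the ring nitrogen in the drawing; among the bonds that form or break the one furthest along at the transition state is C3-N7, which breaks, at 64% of its change in bond order; the one least far along is C3-H7, which forms, at 28%.

The Wiberg orders of an atom's own changing bonds, summed at the reactant end of the path, then at the transition state, then at the product end: C3 (C3-H7 and C3-N7): 0.88, 0.59, 0.97, with its lowest value at the transition state; N8 (C5-N8 and N8-N7): 2.35, 2.63, 2.95, with a value at the transition state that is neither its lowest nor its highest by as much as 0.10.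

For the passage of H7 from the ring nitrogen to the methylene carbon with opening of the ring, the computed path has a barrier in electronic energy above the minimum at the reactant end of the path at ωB97M-V/def2-TZVP//B3LYP-D3(BJ)/def2-SVP in the gas phase that comes to 33.2 kcal/mol.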